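`CO[c:1]1[cH:8][cH:3]o[cH:6]1.COC[CH:2]=[O:4]>>COC[C@@H:2]1[C@@H:6]2O[C@@H:3]([CH:8]=[C:1]2OC)[O:4]1`

`CO[c:1]1[cH:8][cH:3]o[cH:6]1.C[CH:2]=[O:4]>>CO[C:1]1=[CH:8][C@@H:3]2O[C@H:6]1[C@@H:2](C)[O:4]2`

As drawn, from left to right, either reaction is a hetero-Diels-Alder reaction of a diene with a heterodienophile.

The methoxymethyl member and the methyl member differ in a single group: the substituent on the aldehyde carbon C2, methoxymethyl in the one and methyl in the other. The furan partner is the same molecule in both: a five-membered ring of C1, C8, C3, C6 and one oxygen, with a methoxy group on C1. C3 and C6 are the two carbons bonded to the ring oxygen, and they are the ends of the diene. The other partner is methoxyacetaldehyde in the methoxymethyl member and acetaldehyde in the methyl member. In both reactions two bonds form: C6-C2 closes between a furan carbon and the aldehyde carbon, and C3-O4 closes between the other furan end and the aldehyde oxygen. C2-O4 drops to a single bond, C6-C1 drops to a single bond, C8-C3 drops to a single bond, and C1-C8 rises to a double bond. The changed group sits directly on C2, one end of the new C6-C2 bond. Each product is a bridged bicycle: a six-membered ring of C6, C1, C8, C3, O4 and C2, spanned between C6 and C3 by the furan oxygen, with the methoxy group still on C1.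

The two barriers have the same kind of zero: the separated molecules; electronic energy and the gas phase apply to every barrier here; gaps of 1.0 kcal/mol or less are left uncalled; both levels use one set of geometries, optimised at B3LYP-D3(BJ)/def2-SVP.

The methoxymethyl member's barrier stands at 15.6 kcal/mol and the methyl member's at 19.4 kcal/mol at B3LYP-D3(BJ)/def2-SVP, a gap of 3.8 kcal/mol with the methoxymethyl member as the lower.

The methoxymethyl member comes to a barrier of 17.3 kcal/mol at ωB97M-V/def2-TZVP, the methyl member to one of 20.9 kcal/mol; between the two lies a gap of 3.6 kcal/mol, the methoxymethyl member being the lower.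

The methoxymethyl member's barrier moves by +1.7 kcal/mol from B3LYP-D3(BJ)/def2-SVP to ωB97M-V/def2-TZVP, the methyl member's by +1.5 kcal/mol; the gap, the methyl member's barrier less the methoxymethyl member's, goes from +3.8 kcal/mol to +3.6 kcal/mol: a move of 0.2 kcal/mol.

Across 509 counted pairs of 516 reactions in this class, a barrier's move has a median size of 5.1 kcal/mol, a gap's move one of 0.5 kcal/mol, and eight of ten gaps move by no more than 0.9 kcal/mol; of the 357 pairs whose gap is called at B3LYP-D3(BJ)/def2-SVP, the order at ωB97M-V/def2-TZVP is the same in 331, the reverse in 1 and too close to call in 25; the count takes in this pair too.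

Where a further pair of the class comes in, the gap at B3LYP-D3(BJ)/def2-SVP stands for the gap at ωB97M-V/def2-TZVP, give or take 0.9 kcal/mol in eight cases of ten; against a gap's 0.5 kcal/mol, a barrier's own median move is 5.1 kcal/mol: twice as much or more; none of these numbers says how accurate either level is.

This pair's gap moves by 0.2 kcal/mol, within the allowance of 0.9 kcal/mol; the methoxymethyl member has the lower barrier at B3LYP-D3(BJ)/def2-SVP and at ωB97M-V/def2-TZVP alike: the order holds.

How often such an estimate holds was counted on some computed cases of the class; for further cases it may hold less often.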